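Question: how far does the barrier of the step below differ from level to level of theory, when every level uses the structures of a single optimisation?

The answer starts from the drawn reaction, `COC[C:2]#[N+:1][CH2-:6].C[N:4]=[CH2:5]>>COC[C:2]1=[N:1][CH2:6][N:4](C)[CH2:5]1`. In the left molecule C2 carries a methoxymethyl group, N1 bears the formal positive charge and stands between C2 and C6, and C6 is a methylene end with the formal negative charge. In the other molecule N4 carries a methyl group and is doubly bonded to C5, a methylene end. The bonds C2-C5 and C6-N4 form, C2-N1 drops from a triple to a double bond, and C5-N4 drops to a single bond. The product has a five-membered ring made of C2, N1, C6, N4 and C5, with the methoxymethyl group still on C2 and the methyl group still on N4. As drawn, from left to right, this step is a 1,3-dipolar cycloaddition of a nitrile ylide to an imine.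

The saddle point and the minima on both sides were optimised at B3LYP-D3(BJ)/def2-SVP; every other level in this answer is a single point on those structures. Three things are open. How high is the barrier? How far does it differ at each other level? And what is the reaction energy at each level? Here the level is B3LYP-D3(BJ)/def2-SVP in the gas phase, energies are told in electronic energy and a barrier is measured from the separated molecules, save where something else is named.

Begin with the two levels that differ from the geometry's own level in the basis set alone. Going from B3LYP-D3(BJ)/def2-SVP to B3LYP-D3(BJ)/6-31G(d)//B3LYP-D3(BJ)/def2-SVP, in electronic energy in the gas phase, lowers the barrier, counted from the separated molecules, by 1.2 kcal/mol. Going from B3LYP-D3(BJ)/def2-SVP to B3LYP-D3(BJ)/def2-TZVP//B3LYP-D3(BJ)/def2-SVP, in electronic energy in the gas phase, raises the barrier, counted from the separated molecules, by 1.7 kcal/mol. The next level keeps the basis set and has another functional. Going from B3LYP-D3(BJ)/def2-SVP to PBE0-D3(BJ)/def2-SVP//B3LYP-D3(BJ)/def2-SVP, in electronic energy in the gas phase, lowers the barrier, counted from the separated molecules, by 1.1 kcal/mol. Two further levels differ in both functional and basis set. Going from B3LYP-D3(BJ)/def2-SVP to M06-2X/def2-TZVP//B3LYP-D3(BJ)/def2-SVP, in electronic energy in the gas phase, raises the barrier, counted from the separated molecules, by 3.0 kcal/mol. Going from B3LYP-D3(BJ)/def2-SVP to ωB97X-D/def2-TZVP//B3LYP-D3(BJ)/def2-SVP, in electronic energy in the gas phase, raises the barrier, counted from the separated molecules, by 3.7 kcal/mol.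

Now the barriers themselves, in the same order, opening with the geometry's own level. The step has a barrier of 3.8 kcal/mol at B3LYP-D3(BJ)/def2-SVP in the gas phase, in electronic energy, above the separated molecules. Next stands a barrier of 2.6 kcal/mol at B3LYP-D3(BJ)/6-31G(d)//B3LYP-D3(BJ)/def2-SVP in the gas phase, in electronic energy, above the separated molecules. Then comes a barrier of 5.5 kcal/mol at B3LYP-D3(BJ)/def2-TZVP//B3LYP-D3(BJ)/def2-SVP in the gas phase, in electronic energy, above the separated molecules. The same saddle point carries a barrier of 2.7 kcal/mol at PBE0-D3(BJ)/def2-SVP//B3LYP-D3(BJ)/def2-SVP in the gas phase, in electronic energy, above the separated molecules. It also carries a barrier of 6.8 kcal/mol at M06-2X/def2-TZVP//B3LYP-D3(BJ)/def2-SVP in the gas phase, in electronic energy, above the separated molecules. The series closes with a barrier of 7.5 kcal/mol at ωB97X-D/def2-TZVP//B3LYP-D3(BJ)/def2-SVP in the gas phase, in electronic energy, above the separated molecules.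

The reaction energies remain, for the two molecules on the left and the ring on the right, again in that order. The step has a reaction energy of -62.9 kcal/mol at B3LYP-D3(BJ)/def2-SVP in the gas phase, in electronic energy, between the separate, relaxed molecules of the two sides. Next stands a reaction energy of -63.9 kcal/mol at B3LYP-D3(BJ)/6-31G(d)//B3LYP-D3(BJ)/def2-SVP in the gas phase, in electronic energy, between the separate, relaxed molecules of the two sides. Then comes a reaction energy of -57.2 kcal/mol at B3LYP-D3(BJ)/def2-TZVP//B3LYP-D3(BJ)/def2-SVP in the gas phase, in electronic energy, between the separate, relaxed molecules of the two sides. The same pair of sides carries a reaction energy of -73.2 kcal/mol at PBE0-D3(BJ)/def2-SVP//B3LYP-D3(BJ)/def2-SVP in the gas phase, in electronic energy, between the separate, relaxed molecules of the two sides. It also carries a reaction energy of -65.3 kcal/mol at M06-2X/def2-TZVP//B3LYP-D3(BJ)/def2-SVP in the gas phase, in electronic energy, between the separate, relaxed molecules of the two sides. The series closes with a reaction energy of -66.5 kcal/mol at ωB97X-D/def2-TZVP//B3LYP-D3(BJ)/def2-SVP in the gas phase, in electronic energy, between the separate, relaxed molecules of the two sides.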